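`O=c1o[cH:5][cH:1][cH:9][cH:8]1.O=C[C:6](F)=[CH2:2]`

Before setting anything up, a synthetic chemist looks at what sits on the reacting carbons. In the pyrone ring, C5 is bonded to the ring oxygen and C8 is bonded to the lactone carbonyl carbon, with C1 and C9 between them. On the alkene, C6 carries the fluorine and the aldehyde group, and C2 is a bare methylene end. The reaction as drawn is `O=c1o[cH:5][cH:1][cH:9][cH:8]1.O=C[C:6](F)=[CH2:2]>>O=C[C@@:6]1(F)[C@@H:5]2OC(=O)[C@@H:8]([CH:9]=[CH:1]2)[CH2:2]1`. As drawn, from left to right, this step is a Diels-Alder reaction of a 2-pyrone with an alkene. Two bonds form, C8-C2 and C5-C6. C2-C6, C5-C1 and C8-C9 drop to single bonds, and C9-C1 rises to a double bond. In the drawn product the ring oxygen stays on C5, the lactone carbonyl stays on C8, and C6 keeps both the fluorine and the aldehyde group.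

Here is what a forecaster working from the structures alone would say. One would expect C6 to be the slow end, with two groups on it. The forecaster reasoned that C5-C6 would lag for that reason, and it expected C8-C2 to form earlier. The forecaster pictured a single stage, with both new bonds partly formed and no intermediate. The forecaster reasoned that the aldehyde group would ease the barrier, and it thought that the stabilization given up by the pyrone ring would push back. The forecaster concluded that the transition state would be central, because the two bonds would be out of step.

Now for the calculation. Here the level is B3LYP-D3(BJ)/def2-SVP in the gas phase, energies are told in electronic energy and a barrier is measured from the complex of the two partners, save where something else is named. Bond orders are Wiberg bond orders in the IAO basis. The atoms to watch are C8 and C2 at one end, C5 and C6 at the other. Once 4% of the stretch of the path in which the bonds change lies behind, the electronic energy at B3LYP-D3(BJ)/def2-SVP in the gas phase has come to 8.9 kcal/mol above the complex of the two partners; C8-C2 measures 2.53 Å (bond order 0.09), C5-C6 measures 2.78 Å (0.04).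

Where does the transition state lie? The transition state comes at 45% of the stretch of the path in which the bonds change. The blind forecast that the transition state would be central does not hold: judged by how far the bond changes have come, the transition state is early.

How high is the climb? The calculation returns a barrier that comes to 24.7 kcal/mol in electronic energy above the complex of the two partners at ωB97M-V/def2-TZVP//B3LYP-D3(BJ)/def2-SVP in the gas phase. The path itself has a barrier that comes to 21.3 kcal/mol in electronic energy above the complex of the two partners at B3LYP-D3(BJ)/def2-SVP in the gas phase. The blind forecast of 22.0 kcal/mol for the barrier in electronic energy above the complex of the two partners at B3LYP-D3(BJ)/def2-SVP in the gas phase proved 0.7 kcal/mol too high, which counts as a hit.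

Do C8-C2 and C5-C6 change together or one after the other? The blind forecast that C8-C2 would change before C5-C6 along the path holds: along the path C5-C6 lags behind C8-C2. C8-C2 reaches half of its change at 44% of the stretch of the path in which the bonds change, and C5-C6 reaches half of its change at 65% of that stretch. In outline, the blind forecast that the path would run in one stage holds: along the path the bonds change in one stage.

Then, at C8-C2 and C5-C6, once 49% of the stretch of the path in which the bonds change lies behind, the electronic energy at B3LYP-D3(BJ)/def2-SVP in the gas phase has come to 21.0 kcal/mol above the complex of the two partners; C8-C2 measures 1.95 Å (bond order 0.57), C5-C6 measures 2.38 Å (0.30). At 49% of that stretch the path is not yet at its end: the energy there lies 36.2 kcal/mol above the minimum at the product end of the path. For the whole step the calculation gives a reaction energy of -15.2 kcal/mol in electronic energy between the minima at the two ends of the path at B3LYP-D3(BJ)/def2-SVP in the gas phase. With the geometries unchanged, a better level, ωB97M-V/def2-TZVP, gives this step a reaction energy of -23.1 kcal/mol.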